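Which groups sit on the reacting atoms? The step as drawn is `CC(C)[C@@:6]([CH:7](C)C)([O-:3])[CH:2]=[O:8]>>CC(C)[C:6](=[O:3])[C@H:2]([CH:7](C)C)[O-:8]`. On the left, C6 carries the oxide oxygen O3 with its negative charge, two isopropyl groups and a formyl group. C7 is the central carbon of one of those isopropyl groups, and C2 is the formyl carbon, double-bonded to O8 and bearing one hydrogen. On the right, C6 is a ketone carbon with O3 double-bonded to it and one isopropyl group left on it. C2 there carries its hydrogen, O8 with the negative charge, and the isopropyl group that contains C7.

What has to change? C7-C2 forms and C6-C7 breaks. O3-C6 rises to a double bond, and C2-O8 drops to a single bond. The formal negative charge stands on O8 in place of O3. The step drawn here, read from left to right, is an alpha-ketol rearrangement of an alkoxide, a carbon group passing from the carbinol carbon to the carbonyl carbon.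

How high should the climb be? From the structures one would expect a strong push from O3, a full alkoxide oxygen. The forecaster argued that C2 would be a good acceptor because of its strongly polarized double bond to O8. The forecaster expected a secondary alkyl group to hold the bridging position reasonably well. The forecaster thought that the surrounding continuum would serve charge spread over two oxygens less well than the localized alkoxide of the reactant. The forecaster guessed a barrier from these opposing considerations.

And the energy balance? The forecaster reasoned that turning an aldehyde carbonyl into a ketone carbonyl would pay because the carbonyl would gain an alkyl substituent. It thought that C6 would also find relief as one isopropyl group moved to C2. It judged that losing the tertiary alkoxide would offset part of this. It assumed that the secondary alkoxide would be solvated at least as well. The forecaster guessed that the step would release energy on balance.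

What does the climb come to? Unless something else is named, an energy here is an electronic energy at ωB97M-V/def2-TZVP on geometries from B3LYP-D3(BJ)/ma-def2-SVP (with p functions on hydrogen) in a conductor-like polarizable continuum model of water, and a barrier is counted from the reactant at its lowest located minimum; the geometries were optimised in that medium too. The step faces a barrier in electronic energy above the reactant at its lowest located minimum at ωB97M-V/def2-TZVP//B3LYP-D3(BJ)/ma-def2-SVP (with p functions on hydrogen) in a conductor-like polarizable continuum model of water that comes to 18.3 kcal/mol. The blind forecast of 18.0 kcal/mol for the barrier in electronic energy above the reactant at its lowest located minimum at ωB97M-V/def2-TZVP//B3LYP-D3(BJ)/ma-def2-SVP (with p functions on hydrogen) in a conductor-like polarizable continuum model of water lies 0.3 kcal/mol under the calculated value and counts as a hit.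

Does the starting point of the count matter? The end of the path offers a second starting point, and from it the calculation has a barrier in electronic energy above the minimum at the reactant end of the path at ωB97M-V/def2-TZVP//B3LYP-D3(BJ)/ma-def2-SVP (with p functions on hydrogen) in a conductor-like polarizable continuum model of water that comes to 18.3 kcal/mol.

What happens when the same structures go to other levels? Keeping the structures of the saddle point and of the minima on both sides as B3LYP-D3(BJ)/ma-def2-SVP (with p functions on hydrogen) gave them, the barrier in electronic energy above the reactant at its lowest located minimum in a conductor-like polarizable continuum model of water is 13.3 kcal/mol at B3LYP-D3(BJ)/ma-def2-SVP (with p functions on hydrogen), 17.3 kcal/mol at M06-2X/def2-TZVP, 14.0 kcal/mol at PBE0-D3(BJ)/def2-TZVP and 18.3 kcal/mol at ωB97M-V/def2-TZVP.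

Where does the step lead? The path has a reaction energy in electronic energy between the minima at the two ends of the path at ωB97M-V/def2-TZVP//B3LYP-D3(BJ)/ma-def2-SVP (with p functions on hydrogen) in a conductor-like polarizable continuum model of water that comes to -6.1 kcal/mol. The step also has a reaction energy in electronic energy between the minima at the two ends of the path at B3LYP-D3(BJ)/ma-def2-SVP (with p functions on hydrogen) in a conductor-like polarizable continuum model of water that comes to -6.9 kcal/mol. The two sides show a reaction energy in electronic energy between the separate, relaxed molecules of the two sides at ωB97M-V/def2-TZVP//B3LYP-D3(BJ)/ma-def2-SVP (with p functions on hydrogen) in a conductor-like polarizable continuum model of water that comes to -5.2 kcal/mol. The blind forecast of -8.0 kcal/mol for the reaction energy in electronic energy between the separate, relaxed molecules of the two sides at ωB97M-V/def2-TZVP//B3LYP-D3(BJ)/ma-def2-SVP (with p functions on hydrogen) in a conductor-like polarizable continuum model of water lies 2.8 kcal/mol under the calculated value.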